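I start with the drawings. `C[N:1]=[C:8]=O.C[CH2:2][N:7]=O>>C[N:1]([C:8](=O)[CH2:2]C)[N:7]=O` is the first reaction, and `O=[C:4]=[NH:11].C=[CH:5]NC(=O)O>>C=[C:5](NC(=O)O)[C:4](=O)[NH2:11]` is the second reaction. I read each one atom by atom, left side, then right side, then the bonds that change.

I take the first reaction. On the left stands `C[N:1]=[C:8]=O`, methyl isocyanate. A methyl group sits on N1, N1 is double-bonded to C8, and C8 is double-bonded to an oxygen. C8 is a carbon with two double bonds, one to each neighbour, and it carries no hydrogen.

Beside it stands `C[CH2:2][N:7]=O`. An ethyl group runs from its methyl end to the methylene carbon C2. C2 is bonded to N7, and N7 is double-bonded to an oxygen. I call that a nitroso group on an ethyl group.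

Now the right side, the product `C[CH2:2][C:8](=O)[N:1](C)[N:7]=O`. N1 holds three groups: the methyl group, C8 with its oxygen, and N7 with its oxygen. C8 is bonded to its oxygen, to N1 and to C2. C2 still bears its methyl group.

I read the changes off those two sides. C2-C8 forms, a new carbon-carbon bond. N7-N1 forms, a new nitrogen-nitrogen bond. C2-N7 breaks: the nitroso group leaves the ethyl carbon and ends on N1. N1-C8 drops to a single bond. The oxygen on C8 stays a carbonyl oxygen. That makes two bonds that form, one that breaks, and one that drops in order.

I check the hydrogens. Every hydrogen in this drawing stays on its carbon, and the methyl groups ride along untouched. At the transition state the reacting atoms form a ring of four atoms: C2, C8, N1 and N7.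

Each barrier is counted from the separated molecules; all stand at ωB97M-V/def2-TZVP on geometries from B3LYP-D3(BJ)/def2-SVP in the gas phase. Zero-point and thermal terms come from a frequency calculation at B3LYP-D3(BJ)/def2-SVP, at 298.15 K. The barrier of the first reaction, kind by kind, in kcal/mol: 61.5 (electronic energy), 61.4 (with zero-point energy), 60.9 (enthalpy), 73.7 (free energy, harmonic, 1 atm), 71.8 (free energy, low modes after Grimme, 1 M).

I turn to the second reaction. On the left stands `[NH:11]=[C:4]=O`. C4 is double-bonded to an oxygen and to N11, and N11 carries a hydrogen.

Beside it stands `C=[CH:5]NC(=O)O`. A terminal methylene is double-bonded to C5. C5 carries H5 and is bonded to a nitrogen. That nitrogen carries a hydrogen and a carbonyl carbon, and the carbonyl carbon carries a hydroxyl group. I call that a vinyl group on the nitrogen of a carbamic acid.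

The product is `C=[C:5](NC(=O)O)[C:4]([NH2:11])=O`. C5 holds its double bond to the methylene, its nitrogen, and now C4 where H5 stood. C4 is bonded to its oxygen and to N11. The former H5 now sits on N11, which ends as an amide nitrogen.

The changes come straight off the labels. C4-C5 forms, a new carbon-carbon bond. N11-H5 forms. C5-H5 breaks. C4-N11 drops to a single bond. The carbamic acid group carries no label at all, and I leave it alone. At the transition state the reacting atoms form a ring of four atoms: C4, C5, H5 and N11.

From electronic energy to free energy, the second reaction's barrier in kcal/mol reads 63.4 (electronic energy), 62.0 (zero-point energy added), 61.3 (enthalpy), 73.3 (free energy, harmonic, 1 atm), 71.8 (free energy, low modes after Grimme, 1 M). From 1 atm to 1 M both free-energy barriers fall by 1.9 kcal/mol at 298.15 K (RT ln 24.46): in each reaction two molecules become one saddle point. Apart from the standard state, the last step moves the first reaction's barrier by 0.0 and the second's by +0.4 kcal/mol: the low modes' treatment after Grimme.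

I go back to the drawings. Each left side holds a carbon double-bonded to a nitrogen and to an oxygen. In each reaction that carbon takes a new carbon-carbon bond, and its partner nitrogen takes over an atom from the carbon that arrives. In the first reaction that atom is the nitroso nitrogen. In the second reaction it is a hydrogen. The drawings part in other places too. The nitrogen of the first reaction's isocyanate bears a methyl group, and the matching nitrogen of the second reaction bears a hydrogen. The new carbon-carbon bond of the first reaction starts at a saturated methylene carbon, and that of the second reaction starts at an alkene carbon. The product of the first reaction holds a nitrogen-nitrogen bond, and the product of the second reaction holds its alkene and its carbamic acid group.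

I lay the two drawings side by side, and in the second reaction a hydrogen is among the atoms whose bonds form or break, in the first reaction none is; both start from two molecules and end as one; the two are paired because their electronic barriers lie within 5.0 kcal/mol, their heavy atoms within three, they share no molecule and are not of one class. In electronic energy the second reaction's barrier is the higher by 1.9 kcal/mol; in free energy (low modes after Grimme, 1 M) the two lie within 1.0 kcal/mol of each other: the gap has closed to within that mark. Zero-point energy changes the first reaction's barrier less the second's by +1.3, the step to enthalpy by +0.2, the step to free energy by +0.8 and the last step by -0.4 kcal/mol: +1.9 kcal/mol in all, from -1.9 kcal/mol in electronic energy to 0.0 kcal/mol in free energy (low modes after Grimme, 1 M); a plus raises the first reaction's barrier against the second's. No other step moves the gap as far as zero-point energy does; in 57 of every 100 pairs of this kind (a hydrogen at the changing bonds in one reaction alone; both from two molecules to one) chosen as this one is, computed alike, in which one step leads at all, the same step leads. With zero-point energy the second reaction's barrier changes by -1.4 and the first reaction's by -0.1 kcal/mol: the lower step is the second reaction's.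

C5-H5, the bond that breaks, sits on the vinyl carbon that carries the nitrogen. Before anything changes the first reaction has eight bonds to hydrogen as drawn, the second six. The first reaction has eight modes above 2,500 cm-1 in the two separate molecules and eight at the saddle point; the second has six and five; in both the first count equals the number of bonds to hydrogen atoms; in the second reaction one bond to hydrogen breaks, C5-H5, and one such mode is missing at the saddle point; in the first reaction none breaks and none is missing. The modes above 2,500 cm-1 move the first reaction's barrier by -0.1 and the second's by -5.1 kcal/mol: the second reaction's part is the lower; all other modes together move the first's by 0.0 and the second's by +3.7 kcal/mol. The zero-point step is the lower where a hydrogen is among the atoms whose bonds form or break, as in 67 of 100 pairs of this kind; here every pair of the kind is counted, whichever step leads, and only the two zero-point steps are compared. The modes above 2,500 cm-1 are the stretches of the bonds to hydrogen; in the second reaction the hydrogen whose bond breaks has no such stretch at the saddle point, and that stretch's zero-point energy comes off the barrier; all other modes together close again 3.7 kcal/mol of the gap of 5.0 kcal/mol that the modes above 2,500 cm-1 put between the two zero-point steps.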